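`C[C:6]1=[N+:1]([O-:2])CCC1.C[C:4]([N+](=O)[O-])=[CH2:3]>>C[C@:6]12CCC[N:1]1[O:2][C@:4](C)([N+](=O)[O-])[CH2:3]2`

`C[C:6]1=[N+:1]([O-:2])CCC1.C[C:4](C=O)=[CH2:3]>>C[C@:6]12CCC[N:1]1[O:2][C@:4](C)(C=O)[CH2:3]2`

The two reactions drawn here belong to one class: read from left to right, each is a 1,3-dipolar cycloaddition of a nitrone to an alkene.

One change separates the two reactions: the group on C4 is a nitro group in the nitro member and a formyl group in the formyl member. Everything else in the drawings is shared. The nitrone is the same molecule in both, a five-membered ring of N1, C6 and three methylene carbons. C6 carries a methyl group and is double-bonded to N1; N1 carries O2, drawn with a positive charge on N1 and a negative one on O2. The alkene has a terminal methylene, C3, double-bonded to C4, and C4 also carries a methyl group. Note for later: the varied group sits directly on C4, a reacting atom that gains a bond. In both members two bonds form, C6-C3 and O2-C4. No bond breaks as drawn; C6-N1 drops to a single bond, and so does C3-C4. The products are bicyclic. A new five-membered ring runs through N1, O2, C4, C3 and C6 and shares C6-N1 with the original ring. The charges on N1 and O2 are gone, C6 keeps its methyl group, and C4 ends up with four substituents: O2, C3, the methyl group and the nitro or formyl group.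

The zero of both barriers is the separated molecules; the numbers compared are electronic energies at B3LYP-D3(BJ)/def2-SVP; the energies in both media rest on the geometries optimised in the gas phase; no lower barrier is named where the two lie within 1.0 kcal/mol. In the gas phase, the nitro member has a barrier of 4.0 kcal/mol and the formyl member one of 7.0 kcal/mol; the gap is 3.0 kcal/mol, and the lower barrier is the nitro member's. For the nitro member the barrier in a conductor-like polarizable continuum model of acetonitrile is 5.7 kcal/mol, for the formyl member it is 9.7 kcal/mol, a gap of 4.0 kcal/mol with the nitro member as the lower. Set against the gas phase, the conductor-like model of acetonitrile moves the nitro member's barrier by +1.7 kcal/mol and the formyl member's by +2.7 kcal/mol: the gap (the formyl member's barrier less the nitro member's) goes from +3.0 kcal/mol to +4.0 kcal/mol and so moves by 1.0 kcal/mol. For the 348 pairs counted in this class, which 443 reactions make up, by size, the median move is 3.1 kcal/mol for a barrier and 0.5 kcal/mol for a gap, and eight gaps of ten move by 1.0 kcal/mol or less; where the gap is called in the gas phase, in 252 pairs, the order holds in the conductor-like model of acetonitrile in 222, turns in 2 and is too close to call in 28; the class's count takes in this pair too. Where a further pair of the class comes in, take the gap in the gas phase as the estimate of the gap in the conductor-like model of acetonitrile, usually to within 1.0 kcal/mol; a barrier by itself moves by 3.1 kcal/mol in the median, at least twice as far as a gap (0.5 kcal/mol); these numbers leave aside how near the continuum model comes to the truth. This pair's gap moves by 1.0 kcal/mol, within the allowance of 1.0 kcal/mol; and the order stands: the lower barrier is the nitro member's in the gas phase and in the conductor-like model of acetonitrile.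

How often such an estimate holds was counted on some computed cases of the class; for further cases it may hold less often.

The members are compared by their exo transition states, and the endo ones are left out. The gas-phase barriers are better taken from ωB97M-V/def2-TZVP, which on the same geometries gives 10.7 kcal/mol for the nitro member and 14.0 kcal/mol for the formyl member.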